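One look at the structures: `O=C(c1ccc(cc1)NCc1cc2c(cc1)nc(nc2N)N)[NH:1][CH:9]C(=O)O.c1ccc(cc1)S(=O)([CH:5]=[CH2:3])=O>>c1(NCc2cc3c(N)nc(N)nc3cc2)ccc(C([NH:1][C@H:9](C(O)=O)[CH2:3][CH:5]S(c2ccccc2)(=O)=O)=O)cc1`. The forecaster thought at once of the unpaired electron on C9, which would attack C3 of the phenyl vinyl sulfone and leave a new radical on C5.

In kind, the step is an attack of a carbon radical on an alkene that carries an acceptor group.

C9-C3 forms between the two partners, and C5 carries the sulfonyl group.

How high should the barrier be? The forecaster argued that C9 would be doubly stabilised, by the lone pair of N1 and by the carbonyl of the acid. It reasoned that addition would give up that delocalisation. It judged that the sulfonyl group would offer the radical on C5 only modest stabilisation, weaker than a carbonyl or aryl group would give. The forecaster concluded that the step should be only moderately exothermic and that the barrier should exceed that of a simple alkyl radical. The forecaster expected polar effects to help somewhat, with a nucleophilic C9 and an alkene whose acceptor orbital the sulfone should lower. The forecaster assumed that contacts between the two partners would be partly lost at the saddle point and would add a little to the barrier. All of this it weighed into one figure.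

How far should the new bond have formed at the transition state? The forecaster reasoned that a stabilised radical and a modest exothermicity would make the transition state fairly central for a radical addition. It inferred one distance for C9-C3 from that.

Now the calculation. Barriers count from the complex of both partners, as gas-phase electronic energy. The origin of coordinates and energies is OrbMol v2, which is a neural network potential.

What is the height of the climb? The computation gives a barrier of 10.9 kcal/mol. The blind forecast of 11.0 kcal/mol for the barrier came out 0.1 kcal/mol too high. The start is one located arrangement of the partners, in one conformer, which need not be the lowest.

And the energy of the whole step? The two sides of it are separated by a -8.1 kcal/mol reaction energy, from start to end of the path.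

What do the neighbouring bonds look like? Between the drawn reactant and product, C3-C5 becomes single. Its computed lengths are C3-C5 at 1.32 Å at the start of the path, C3-C5 at 1.37 Å at the saddle point and C3-C5 at 1.48 Å in the path's last minimum. For the bond from C9 to the amide nitrogen, the structures have N1-C9 at 1.36 Å at the path's start, N1-C9 at 1.38 Å at the saddle point and N1-C9 at 1.44 Å at the product end.

The new bond remains. The optimised product holds C9-C3 at 1.56 Å at the product end of the path. The saddle point has a C9-C3 distance of 2.12 Å at the transition state. The guess of 2.25 Å for C9-C3 ended up 0.13 Å too long. The potential approximates ωB97M-V with def2-TZVPD.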